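On the left of `C[C:5](=[O:2])[C@@H:1](CC#N)[Si:8](C)(C)C>>C/[C:5]([O:2][Si:8](C)(C)C)=[CH:1]/CC#N`, a methyl group and a doubly bonded O2 sit on C5, and C1, the carbon next to it, carries a trimethylsilyl group through Si8, a hydrogen and a methylene that ends in a cyano group. The step drawn here, read from left to right, is a 1,3-shift of a silyl group from carbon to oxygen.

The reactant `C[C:5](=[O:2])[C@@H:1](CC#N)[Si:8](C)(C)C` is a ketone with silicon on the carbon beside the carbonyl. C5 is the carbonyl carbon. C1 has four different groups on it and is drawn as a stereocentre with a defined configuration. The changes run around four atoms: C1, C5, O2 and Si8. The three methyl groups on Si8 stay on silicon, the methyl group stays on C5, and the hydrogen and the cyano-bearing methylene stay on C1. The cyano group itself is untouched as drawn. No atom enters or leaves, and the two sides of the reaction are isomers.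

Si8-C1 breaks and Si8-O2 forms, a new bond from silicon to the carbonyl oxygen. C5-O2 drops to a single bond, and C1-C5 rises to a double bond. The product `C/[C:5](=[CH:1]/CC#N)[O:2][Si:8](C)(C)C` is a silyl enol ether. In it, C5 bears the methyl group and O2, O2 bears the trimethylsilyl group, and C1 bears the hydrogen and the methylene. C1 is a stereocentre no longer; the new double bond has a defined geometry instead, drawn with O2 and the methylene on the same side.

Gas phase, electronic energies, barriers from the reactant at its lowest located minimum; the geometries come from B3LYP-D3(BJ)/def2-SVP. -1.3 kcal/mol: by so much this step's barrier moves from M06-2X/def2-TZVP, 36.4 kcal/mol, to ωB97M-V/def2-TZVP, 35.1 kcal/mol. In its class, 83 steps computed alike, the same change comes to -0.6 kcal/mol in the median and to between -0.9 kcal/mol and -0.4 kcal/mol in eight of ten: this step lies under the lower end of that span. Add the class's median to a barrier at M06-2X/def2-TZVP: in eight of ten or more of these steps the sum lay within 0.3 kcal/mol of the barrier at ωB97M-V/def2-TZVP; on a next step of the class allow for as much. This step's own sum, 35.8 kcal/mol, misses its barrier at ωB97M-V/def2-TZVP by 0.7 kcal/mol: more than the allowance; without the median added the miss is 1.3 kcal/mol; this step is itself among the 83 steps counted.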